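`[Au+:1]<-1(<-[C:6](c2cccc(-c3[n:4]cc(c([nH]3)=O)C(=O)OCC)c2[NH2:5])#[C:3]1C)<-[C:2]1N(CCN1c1c(C)cc(cc1C)C)c1c(cc(C)cc1C)C`

The organic partner is an aryl alkyne whose C6-C3 triple bond sits side-on on Au1; C3 carries a methyl group and C6 a benzene ring, and that ring holds the amino nitrogen N5 between the alkyne and a pyrimidinone with an ethyl ester, N4 lying in the pyrimidinone ring. The step reads `[Au+:1]<-1(<-[C:6](c2cccc(-c3[n:4]cc(c([nH]3)=O)C(=O)OCC)c2[NH2:5])#[C:3]1C)<-[C:2]1N(CCN1c1c(C)cc(cc1C)C)c1c(cc(C)cc1C)C>>[Au:1]([C:6]1=[C:3](C)[NH2+:5]c2c(-c3[n:4]cc(c(=O)[nH]3)C(=O)OCC)cccc21)<-[C:2]1N(c2c(C)cc(cc2C)C)CCN1c1c(cc(C)cc1C)C`. The step is the attack of an ortho heteroatom on an aryl alkyne bound to gold. The ligands of Au1 at the start include a dimesityl imidazolidinylidene carbene, held through C2, and the alkyne fills the other place on the metal. Behind energies and geometries stands OrbMol v2, which is a neural network potential. In the drawing C3-N5 forms, and Au1-C3 breaks, making a five-membered ring of N5, C3, C6 and two benzene carbons, with gold left on C6. The system holds a single positive charge, and no counterion was included.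

The forecaster was given the structures, the type of step, the method and a remark on the start, but no number. The forecaster took the saturated carbene for a strong donor whose mesityl flanks shielded the gold, leaving a somewhat softer acid than a phosphite-bound gold, yet one still able to pull enough density from the alkyne to slip toward C6 as N5 came in on C3. It saw the methyl group on C3 as support for positive charge at a slight cost in crowding, and gold on C6 as a vinyl centre conjugated with the ring. The tether held N5 near C3 from the outset, it reasoned, though the approach angle was strained and the aniline nitrogen had to twist and pyramidalize, giving up conjugation with the ring. The electron-poor pyrimidinone weakened that nitrogen further, while N4 could hydrogen-bond to the hydrogens on N5, a contact that cost a little at the start and paid back strongly as N5 turned positive, and on these grounds the forecaster settled on a moderate barrier. For the end it weighed a bare charged ammonium against a carbon-carbon pi bond traded for a carbon-nitrogen sigma bond, a new ring and an internal hydrogen bond that steadied the charge, and it judged the step moderately downhill. The forecaster reasoned that a moderately exothermic step suggested a fairly central saddle point, with gold almost sigma-bound to C6 and the angle at C6 closing as Au1-C3 stretched.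

OrbMol v2 approximates ωB97M-V/def2-TZVPD, and a small network trained at that level on similar steps corrected the electronic energies. Zero-point energy is left out of the electronic energies. Numbers mean gas-phase electronic energy, counted from the starting minimum, where nothing else is named. The calculation returns a barrier that comes to 14.3 kcal/mol in electronic energy. The path started from one starting conformer. For the barrier in electronic energy the forecast was 14.0 kcal/mol, 0.3 kcal/mol too low. The thermal treatment yields a barrier of 15.6 kcal/mol in free energy (298 K, one atmosphere, low modes treated after Grimme). The correction enters the electronic energy only, and the thermal terms are the potential's own. The second minimum sits 9.6 kcal/mol below the first in electronic energy. On the end minus the start in electronic energy the forecaster offered -12.0 kcal/mol, which is 2.4 kcal/mol too low. That leaves a return barrier of 23.9 kcal/mol in electronic energy. The free energy of the step at 298 K comes to -5.0 kcal/mol.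

The geometry follows the bonds named above. C3-N5 is 2.26 Å in the transition structure and 1.51 Å at the end. For C3-N5 in the transition state the forecast stood at 2.00 Å, 0.26 Å too short. Au1-C3 is 2.24 Å at the start, 2.67 Å at the transition state and 3.07 Å at the end. The guess for Au1-C3 at the saddle point, 2.70 Å, lay 0.03 Å too long. The remaining atoms of the alkyne tell the rest. At the transition state Au1-C6 comes to 2.08 Å; it is 2.23 Å at the start and 2.04 Å at the end. C6-C3 reads 1.26 Å at the saddle point, against 1.23 Å at the start and 1.34 Å at the end. The angle Au1-C6-C3 reads 104° at the saddle, against 74° at the start and 130° at the end. The guess of a closing at C6 does not hold for this angle, which opens. The last contact joins the pyrimidinone to the amino group. At the transition state the distance H5···N4 is 2.0 Å; it is 1.9 Å at the start and 2.2 Å at the end.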